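`C[C:8](C)=[O+:1][O-:3].Fc1cccc(C[OH:9])c1>>C[C:8](C)([O:1][OH:3])[O:9]Cc1cccc(F)c1`

`C[C:8](C)=[O+:1][O-:3].COC(C[OH:9])OC>>COC(C[O:9][C:8](C)(C)[O:1][OH:3])OC`

The pair shown is made of two reactions of a single class: from left to right as drawn, an addition of the O-H bond of a single water or alcohol molecule across a carbonyl oxide, computed in the gas phase each time.

In the 3-fluorophenyl member and the dimethoxymethyl member alike, the left-hand side holds the same carbonyl oxide and an alcohol. In that carbonyl oxide, C8 bears two methyl groups and a double bond to O1; O1 carries a positive formal charge and is bonded to O3, which carries a negative one. The alcohol brings O9, bonded to H9 and to a methylene carbon. The right-hand side of each reaction is one neutral molecule. It has two bonds that the left-hand side lacks, C8-O9 and O3-H9; O9-H9 is lost, and C8-O1 drops to a single bond. The one group that is changed stands on the methylene carbon: a 3-fluorophenyl ring in the 3-fluorophenyl member, with the fluorine meta to that carbon, and a dimethoxymethyl group in the dimethoxymethyl member. On the left-hand side this group lies further off from the atoms whose bonds change, with the methylene carbon between it and O9. On the right-hand side, the methylene carbon and O9 stand between it and C8.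

Either member's reaction energy is a difference between the separate, relaxed molecules of the two sides: right-hand side less left-hand side; the four reaction energies are electronic energies, computed for the gas phase; lower means more negative or less positive, and a lower member is named only where the two differ by more than 1.0 kcal/mol; the same structures, those optimised at B3LYP-D3(BJ)/def2-SVP, are used at both levels.

Taken at B3LYP-D3(BJ)/def2-SVP, the reaction energy is -44.0 kcal/mol in the 3-fluorophenyl member's case and -46.1 kcal/mol in the dimethoxymethyl member's: the dimethoxymethyl member is lower in reaction energy by 2.1 kcal/mol.

The 3-fluorophenyl member's reaction energy at B3LYP-D3(BJ)/def2-TZVP amounts to -36.4 kcal/mol, the dimethoxymethyl member's to -37.7 kcal/mol, so that the dimethoxymethyl member lies 1.3 kcal/mol lower.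

Subtracting the 3-fluorophenyl member's reaction energy from the dimethoxymethyl member's gives the energy of a formal exchange: the dimethoxymethyl member's reaction forwards, the 3-fluorophenyl member's backwards.

The step from B3LYP-D3(BJ)/def2-SVP to B3LYP-D3(BJ)/def2-TZVP changes the reaction energy of the 3-fluorophenyl member by +7.6 kcal/mol and that of the dimethoxymethyl member by +8.4 kcal/mol; the difference was -2.1 kcal/mol and becomes -1.3 kcal/mol: a change of 0.8 kcal/mol.

For this class the count runs over 132 pairs, which draw on 95 reactions: signs aside, the median is 8.8 kcal/mol for a reaction energy's shift and 1.0 kcal/mol for a difference's change, and 1.8 kcal/mol bounds the change in eight pairs out of ten; of 87 pairs with a lower member at B3LYP-D3(BJ)/def2-SVP, that member is still the lower at B3LYP-D3(BJ)/def2-TZVP in 76, the other one in none, and the call is too close in 11; this pair is part of that count.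

For one more pair from the class, the difference at B3LYP-D3(BJ)/def2-SVP serves as the estimate at B3LYP-D3(BJ)/def2-TZVP, to within 1.8 kcal/mol eight times out of ten; the lower member stays the lower in 76 of 87 pairs that can be ranked; for a single reaction energy the median shift is 8.8 kcal/mol, two times the difference's 1.0 kcal/mol or more; what is measured is the change of level, not the error of either level.

For this pair the rule is off by 0.8 kcal/mol, a miss within the 1.8 kcal/mol that covers eight pairs in ten; the dimethoxymethyl member stays the lower member, at B3LYP-D3(BJ)/def2-SVP and at B3LYP-D3(BJ)/def2-TZVP.

How often such an estimate holds was counted on some computed cases of the class; for further cases it may hold less often.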